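What comes to mind first on seeing only the structures `Cl[C:8]#[CH:3].Cl[B:4](Cl)[Cl:1]>>Cl/[C:8](=[CH:3]/[B:4](Cl)Cl)[Cl:1]`? The forecaster thought of a single four-centre event, with a boron-chlorine bond adding across the carbon-carbon triple bond. The step drawn here, read from left to right, is a haloboration of an alkyne, boron and the halogen adding to one side over four centres. Partner A is `[CH:3]#[C:8]Cl`, which bears C3 and C8, and partner B is `Cl[B:4](Cl)[Cl:1]`, which bears Cl1 and B4.

The drawing itself settles which atoms are involved. C3 is the terminal carbon of the triple bond and keeps its hydrogen, while C8 already carries one chlorine. B4 starts with three chlorines, and Cl1 is the one that moves. On the product side, B4 keeps two chlorines and sits on C3, and C8 carries two chlorines. C3-B4 forms, C8-Cl1 forms and B4-Cl1 breaks, while C3-C8 drops to a double bond.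

The forecaster reasoned that boron would act as the electrophile. Bonding at C3 should leave positive character on C8, and lone-pair donation from the chlorine already on C8 could ease that charge. The forecaster concluded that the transfer of Cl1 to C8 would trail the formation of C3-B4. The main costs were expected to be the four-centre arrangement and the breaking of B4-Cl1. The forecaster judged that the chlorine on the alkyne would make the triple bond slightly less nucleophilic. It reasoned that the same chlorine would compensate by stabilising charge at C8. The forecaster inferred a barrier from this balance of effects. C3-B4 was expected to be contracted from a contact distance and still longer than the finished bond. C8-Cl1 was expected to remain distant from its final length. Those two distances should place the transition state in a central position.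

The calculation can now be taken one question at a time, beginning with the separated molecules. Their frontier orbitals include the HOMO of partner A at -7.5 eV at B3LYP-D3(BJ)/def2-SVP and the LUMO of partner B at -1.5 eV at B3LYP-D3(BJ)/def2-SVP. The opposite pairing involves the HOMO of partner B at -8.6 eV at B3LYP-D3(BJ)/def2-SVP and the LUMO of partner A at 0.9 eV at B3LYP-D3(BJ)/def2-SVP. Set side by side, the gap from the HOMO of partner A to the LUMO of partner B at B3LYP-D3(BJ)/def2-SVP, 6.0 eV, is smaller than the gap from the HOMO of partner B to the LUMO of partner A at B3LYP-D3(BJ)/def2-SVP, 9.5 eV.

How high is the step? The level is ωB97M-V/def2-TZVP//B3LYP-D3(BJ)/def2-SVP in the gas phase and the energies are given in electronic energy, unless something else is named; a barrier is counted from the separated molecules. The calculation arrives at a barrier of 17.2 kcal/mol in electronic energy above the separated molecules at ωB97M-V/def2-TZVP//B3LYP-D3(BJ)/def2-SVP in the gas phase. The blind forecast of 18.0 kcal/mol for the barrier in electronic energy above the separated molecules at ωB97M-V/def2-TZVP//B3LYP-D3(BJ)/def2-SVP in the gas phase was 0.8 kcal/mol too high, which counts as a hit. The overall balance of the step comes out as a reaction energy in electronic energy between the separate, relaxed molecules of the two sides at ωB97M-V/def2-TZVP//B3LYP-D3(BJ)/def2-SVP in the gas phase that comes to -23.9 kcal/mol.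

What does the saddle point look like, atom by atom? The carbon-boron contact in the optimised structure has C3-B4 measuring 1.68 Å at the transition state. The forecast of 1.85 Å for C3-B4 was 0.17 Å too long. The finished bond appears with C3-B4 measuring 1.54 Å at the product end of the path. Attention then passes to the migrating chlorine, where the structure has C8-Cl1 measuring 2.54 Å at the transition state. The forecast of 2.45 Å for C8-Cl1 was 0.09 Å too short, which counts as a hit. The new bond in the product appears with C8-Cl1 measuring 1.72 Å at the product end of the path. The bond that breaks is described by B4-Cl1 measuring 1.75 Å at the reactant end of the path and B4-Cl1 measuring 1.92 Å at the transition state.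

Which motion carries the system across the saddle point? The structure has a single imaginary frequency of 301i cm-1. Of the stretching of the three forming and breaking bonds in the imaginary mode, C8-Cl1 makes up 79%. Of the stretching of the three forming and breaking bonds in the imaginary mode, C3-B4 makes up 10%.

Next comes the distribution of electrons, and the charges are IAO charges and the bond orders are of Wiberg's kind, in the IAO basis, at B3LYP-D3(BJ)/def2-SVP. How much charge has moved between the partners? Partner A has given up 0.36 e of charge at the transition state, and partner B has taken up 0.36 e of charge at the transition state.

How far have the bonds come? The saddle point has a C3-B4 bond order of 0.70 at the transition state, a C8-Cl1 bond order of 0.19 and a B4-Cl1 bond order of 0.82. The link between the two carbons shows a C3-C8 bond order of 2.09. Counted between the ends of the path, C3-B4 has made 65% of its change in bond order. C8-Cl1 has made 18% of its change in bond order, and B4-Cl1 has made 33% of its change in bond order. The three forming and breaking bonds have made 39% of their change in bond order on average. The blind forecast that the transition state would be central does not hold: the saddle point is early.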